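Study notes for later, on this one step: `C/[C:1](=[N:7]\c1ccc(F)cc1)[O:3][c:2]1ccccc1>>C[C:1]([N:7](c1ccc(F)cc1)[c:2]1ccccc1)=[O:3]`.

First thought on seeing the structures: the forecaster pictured the ipso carbon C2 attacked by the nitrogen lone pair while its bond to oxygen lengthens. That is where I start too, then I go back to the drawing. On the left, C2 is a ring carbon of the phenyl group and is bonded to O3. O3 sits on C1. C1 also carries a methyl group and is double-bonded to N7, and N7 bears the para-fluorophenyl ring. Across the arrow, the C2-N7 bond forms and the C2-O3 bond breaks. O3-C1 rises to a double bond, and C1-N7 drops to a single bond. The phenyl group has moved from oxygen to nitrogen, and the methyl group stays on C1.

The step drawn here, read from left to right, is a Chapman rearrangement.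

Now the forecast, kept apart from anything computed. The forecaster judged such a transfer to be hard. It reasoned that the migrating phenyl had no electron-withdrawing substituent to stabilize charge on the ring at C2. It also expected poor orbital overlap between the nitrogen lone pair and the ring carbon. The para-fluoro substituent should reduce the nucleophilicity of N7 slightly and add a little to the cost. The forecaster argued that the pull toward the carbonyl product should lower the product and do little for the saddle. From those costs the forecaster concluded on a figure for the electronic barrier.

For the geometry, the forecaster reasoned that both changing bonds involve C2, so the transition state should be nearly symmetric. It expected the two partial bonds to have similar lengths. It guessed C2-O3 a bit under C2-N7, since oxygen-to-carbon bonds should be the tighter ones at comparable progress. The forecaster concluded that both bonds should be equally far along and that the saddle should sit centrally between reactant and product.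

Then the calculation, starting with the energies. Barriers are counted from the reactant at its lowest located minimum; unless something else is named they are given in electronic energy, in the gas phase, at B3LYP-D3(BJ)/def2-TZVP//B3LYP-D3(BJ)/def2-SVP. For the whole step from left to right, the calculation gives a reaction energy of -15.0 kcal/mol in electronic energy between the separate, relaxed molecules of the two sides at B3LYP-D3(BJ)/def2-TZVP//B3LYP-D3(BJ)/def2-SVP in the gas phase. The climb to the saddle comes out as a barrier of 41.4 kcal/mol in electronic energy above the reactant at its lowest located minimum at B3LYP-D3(BJ)/def2-TZVP//B3LYP-D3(BJ)/def2-SVP in the gas phase. The blind forecast of 41.0 kcal/mol for the barrier in electronic energy above the reactant at its lowest located minimum at B3LYP-D3(BJ)/def2-TZVP//B3LYP-D3(BJ)/def2-SVP in the gas phase lies 0.4 kcal/mol under the calculated value and counts as a hit.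

Next, the geometry around the migrating carbon. The new bond ends up with a C2-N7 distance of 1.43 Å at the product end of the path, and the optimised saddle has a C2-N7 distance of 1.86 Å at the transition state. The forecast of 1.98 Å for C2-N7 is 0.12 Å longer than the calculated value and counts as a hit.

Now the breaking side. The structure on the left has a C2-O3 distance of 1.39 Å at the reactant end of the path, and the saddle has a C2-O3 distance of 1.75 Å at the transition state. The forecast of 1.95 Å for C2-O3 is 0.20 Å longer than the calculated value.

Lengths alone leave out the electronic side, so bond orders and charges come next. By bond order is meant the Wiberg bond order in the IAO basis, by charge the IAO charge, at B3LYP-D3(BJ)/def2-SVP. At the saddle, the two bonds at the migrating carbon stand as C2-N7 with a bond order of 0.49 at the transition state and C2-O3 with a bond order of 0.53. The pair inside the C1 unit stands as O3-C1 with a bond order of 1.32 and C1-N7 with a bond order of 1.49.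

For the charges, I read each atom in pairs, start and saddle. The oxygen appears as O3 with a charge of -0.31 e at the reactant end of the path and then as O3 with a charge of -0.39 e at the transition state. The nitrogen appears as N7 with a charge of -0.32 e at the reactant end of the path and then as N7 with a charge of -0.23 e at the transition state.

How far along the path does the saddle sit? C2-N7 has covered 47% of the way to its product bond order, and C2-O3 has covered 45% of the way to its product bond order. The two forming and breaking bonds have made 46% of their change in bond order on average. The path has a single stage. The blind forecast that the transition state would be central holds: the transition state is central.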